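Start with the groups that sit on the reacting atoms in `c1ccc([N-:5][N+:1]#[CH:6])cc1.C[CH:7]=[CH2:8]>>C[C@H:7]1[CH:6]=[N:1][N:5](c2ccccc2)[CH2:8]1`. As drawn, from left to right, this step is a 1,3-dipolar cycloaddition of a nitrile imine to an alkene. What does each molecule carry at those atoms? The nitrile imine has a phenyl group on N5, which bears the formal negative charge, and a single hydrogen on C6, at the other end of the chain N5, N1, C6; N1, between them, bears the formal positive charge. The alkene is propene: C7 carries a methyl group and one hydrogen, and C8 is the methylene end. Which bonds change? C6-C7 forms, joining the hydrogen-bearing carbon of the nitrile imine to the methyl-bearing carbon of the alkene. N5-C8 forms, joining the phenyl-bearing nitrogen to the methylene end. C7-C8 drops to a single bond. C6-N1, drawn triple in the nitrile imine, is drawn double in the product. Where do the formal charges go? The product as drawn carries none. You now have a neutral five-membered ring of C7, C6, N1, N5 and C8, and C7 is a stereocentre, drawn with one configuration. Every barrier here is an electronic energy at B3LYP-D3(BJ)/def2-SVP; a barrier is counted from the separated molecules; the structures are the gas-phase ones throughout, and a solvent model is laid on them in single-point calculations. For this step a barrier of 4.6 kcal/mol in the gas phase stands beside one of 5.5 kcal/mol in a conductor-like polarizable continuum model of toluene: a change of +0.9 kcal/mol. Among the steps counted for the class, 217 in all, the shifts centre on a median of +1.2 kcal/mol, with eight of ten inside +0.8 kcal/mol to +1.7 kcal/mol; this step, itself counted, lies within that span. As for a further step of this class, add 1.2 kcal/mol to the value in the gas phase, and the result estimates that step's barrier in the conductor-like model of toluene, in most cases within 0.5 kcal/mol, the farthest that the span runs from its median; the margin speaks of the shift alone and leaves open whether the continuum model is right. For the step at hand, 4.6 kcal/mol plus 1.2 kcal/mol gives 5.8 kcal/mol; the calculation in the conductor-like model of toluene gives 5.5 kcal/mol; the gap, 0.3 kcal/mol, lies inside the margin; the barrier in the gas phase, left as it is, lies 0.9 kcal/mol from the value computed in the conductor-like model of toluene.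

How often such an estimate holds was counted on some computed cases of the class; for further cases it may hold less often.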